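How high is the barrier of this step, and what does that number actually mean?

Look at the drawing first: `CS(=O)(=O)[C:8]([CH:2]=[CH2:1])=[CH2:3].c1coc([CH:9]=[O:7])n1>>CS(=O)(=O)[C:8]1=[CH:2][CH2:1][C@H:9](c2ncco2)[O:7][CH2:3]1`. C8 carries the methanesulfonyl group and is bonded to both C2 and C3. C1 is the methylene end attached to C2. C9 is the aldehyde carbon, bonded to O7 and to the oxazole ring. C1-C9 forms and C3-O7 forms, closing a product ring of six atoms. C2-C8 rises to a double bond, while C1-C2, C8-C3 and C9-O7 each drop to a single bond. The step drawn here, read from left to right, is a hetero-Diels-Alder reaction of a diene with a heterodienophile. In the transition state the reacting atoms form a ring of six atoms, on the endo path.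

What might one predict from the structures alone? The forecaster reasoned that the sulfonyl group would make the diene a poor nucleophile toward a carbonyl. It reasoned that the barrier should therefore sit above that of an all-carbon cycloaddition of a plain diene. The forecaster also reasoned that losing a carbonyl pi bond would cost more than losing an alkene pi bond. It expected a smaller energy release than in an all-carbon cycloaddition, with the product side still lying below the reactants.

Now we need a convention: the setting, unless another is named: electronic energy, ωB97M-V/def2-TZVP//B3LYP-D3(BJ)/def2-SVP, the gas phase, with a barrier measured from the separated molecules. The calculation arrives at a barrier that comes to 19.1 kcal/mol above the separated molecules, in electronic energy at ωB97M-V/def2-TZVP//B3LYP-D3(BJ)/def2-SVP in the gas phase. The blind forecast of 27.0 kcal/mol for the barrier in electronic energy above the separated molecules at ωB97M-V/def2-TZVP//B3LYP-D3(BJ)/def2-SVP in the gas phase turned out 7.9 kcal/mol too high.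

That is only the first of several numbers for one saddle point. Zero-point energy is the vibrational energy that a molecule keeps even at absolute zero. Including it, the step has a barrier that comes to 20.8 kcal/mol above the separated molecules, in electronic energy with zero-point energy at ωB97M-V/def2-TZVP//B3LYP-D3(BJ)/def2-SVP in the gas phase. Enthalpy comes next, with a barrier that comes to 20.0 kcal/mol above the separated molecules, in enthalpy at ωB97M-V/def2-TZVP//B3LYP-D3(BJ)/def2-SVP in the gas phase. Turning to free energy, we meet a barrier that comes to 34.3 kcal/mol above the separated molecules, in free energy (harmonic, 1 atm) at ωB97M-V/def2-TZVP//B3LYP-D3(BJ)/def2-SVP in the gas phase. A different treatment of the low modes gives a barrier that comes to 35.1 kcal/mol above the separated molecules, in free energy (low modes after Grimme, 1 atm) at ωB97M-V/def2-TZVP//B3LYP-D3(BJ)/def2-SVP in the gas phase. Changing the standard state then yields a barrier that comes to 33.3 kcal/mol above the separated molecules, in free energy (low modes after Grimme, 1 M) at ωB97M-V/def2-TZVP//B3LYP-D3(BJ)/def2-SVP in the gas phase.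

Every count so far began at the separated molecules. From a second zero, the step has a barrier that comes to 22.7 kcal/mol above the complex of the two partners, in electronic energy at ωB97M-V/def2-TZVP//B3LYP-D3(BJ)/def2-SVP in the gas phase. The free-energy count from the same zero gives a barrier that comes to 25.9 kcal/mol above the complex of the two partners, in free energy (low modes after Grimme, 1 atm) at ωB97M-V/def2-TZVP//B3LYP-D3(BJ)/def2-SVP in the gas phase.

Finally, where does the step lead? The step has a -31.7 kcal/mol reaction energy between the separate, relaxed molecules of the two sides, in electronic energy at ωB97M-V/def2-TZVP//B3LYP-D3(BJ)/def2-SVP in the gas phase. It also has a -28.1 kcal/mol reaction energy between the minima at the two ends of the path, in electronic energy at ωB97M-V/def2-TZVP//B3LYP-D3(BJ)/def2-SVP in the gas phase. The step further shows a -22.2 kcal/mol reaction energy between the minima at the two ends of the path, in electronic energy at B3LYP-D3(BJ)/def2-SVP in the gas phase. The blind forecast of -18.0 kcal/mol for the reaction energy in electronic energy between the separate, relaxed molecules of the two sides at ωB97M-V/def2-TZVP//B3LYP-D3(BJ)/def2-SVP in the gas phase turned out 13.7 kcal/mol too high.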